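How far along its path does the saddle point of this step lie, and does that go with its class?

Let us begin at the reactant end of the path, before any bond has started to change, and take the step as drawn: `CC(C)[c:5]1[n:2][n:8][n:3](-c2ccccc2)[n:4]1>>CC(C)[C:5]#[N+:4][N-:3]c1ccccc1.[N:2]#[N:8]`. As drawn, from left to right, this step is a loss of dinitrogen from a 2,5-disubstituted tetrazole to a nitrile imine.

The molecule at this end is `CC(C)[c:5]1[n:2][n:8][n:3](-c2ccccc2)[n:4]1`, with a ring of five atoms: one carbon and four nitrogens. Walk round it with the labels. C5 is bonded to N2 and to N4. N2 is bonded to C5 and N8, N8 to N2 and N3, and N3 to N8 and N4, and N4 joins back to C5. Two ring atoms bear groups. C5 carries an isopropyl group, attached through the carbon that bears two methyl groups, and N3 carries a phenyl ring. N2, N8 and N4 carry no group at all. N4 stands between the two substituted atoms, and N2 and N8 are the adjacent pair on the other side of the ring.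

Now the changes. Two bonds break, both of them ring bonds: C5-N2 breaks, and N3-N8 breaks. With those two gone, the ring comes apart into two pieces of the molecule. One of them, N2 and N8, leaves as dinitrogen, `[N:2]#[N:8]`, and N8-N2 is drawn there as a triple bond. The other is the nitrile imine `CC(C)[C:5]#[N+:4][N-:3]c1ccccc1`, an open chain that runs from the isopropyl group through C5, N4 and N3 to the phenyl ring. In it C5-N4 is drawn as a triple bond, N4 bears a formal positive charge and N3 a formal negative charge. The reactant is drawn with no formal charges, and so is dinitrogen. C5-N4 and N8-N2 stand in the ring of the reactant already, and both survive into the products. The isopropyl group stays on C5 and the phenyl ring stays on N3 from one end of the path to the other, and N3 stays bonded to N4 on both sides of the arrow. Nothing joins the reaction from outside: one molecule goes in, two come out.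

How far a bond has come means the share that it has made of its change in Wiberg bond order between the path's two ends; energies are electronic, at B3LYP-D3(BJ)/def2-SVP, in the gas phase, counted from the minimum at the reactant end of the path. 38.6 kcal/mol up to the saddle point, +18.7 kcal/mol from end to end of the path. The saddle point in numbers: C5-N2 1.78 Å (bond order 0.54) and N3-N8 2.19 Å (bond order 0.31). There the two breaking bonds have come 68% of their way on the mean; in its class, 256 steps computed alike, the median is 68% and eight of ten lie between 67% and 70%: this step lies at that median. Cut in two at their median reaction energy, +19.1 kcal/mol, these steps stand so: the less uphill half has its saddle points at a median of 68%, the other half at 68%: within a point of each other: in this class the two halves do not part; this step is of the less uphill half. From class to class: of the 154 classes computed alike, the third whose median reaction energies are the most downhill (-108.0 kcal/mol to -35.0 kcal/mol) has its classes' saddle points at a median of 26%, the middle third 39%, the third at the uphill end (-10.0 kcal/mol to +38.3 kcal/mol) 51%; this step's class, at +19.1 kcal/mol, is of the last third; for related steps textbooks know this direction, the more downhill the earlier the saddle point, as the Hammond postulate. In this step's class the bonds have come within 2 points of the class's median in eight of ten or more of the steps: so much to allow for on a next step of the class.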